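`O=C1NCC[CH2:1][NH:4]1`

Two bonds have to change here: C1-H1 breaks and N4-H1 forms. The starting material is `O=C1NCC[CH2:1][NH:4]1`, a six-membered ring in which a carbonyl carbon sits between two nitrogen atoms, and C1 is a ring methylene carbon bonded directly to N4. The hydrogen H1 leaves C1 and lands on the neighbouring nitrogen. The product, `O=C1NCC[CH-:1][NH2+:4]1`, is drawn with a negative formal charge on C1 and a positive formal charge on N4, which now bears two hydrogen atoms. C1 and N4 are bonded to each other, so at the saddle point the reacting atoms C1, H1 and N4 form a ring of three atoms.

What does it cost to move a hydrogen across one bond in this way? And how much does the number depend on the method chosen to evaluate it? The saddle point and the minima on both sides were optimised at B3LYP-D3(BJ)/def2-SVP; every other method named below is a single point on those geometries.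

A convention comes before any number: energies are given in electronic energy at B3LYP-D3(BJ)/def2-SVP in the gas phase, unless something else is named, and a barrier is counted from the minimum at the reactant end of the path.

For the hydrogen shift from C1 to N4 the calculation gives a barrier of 88.7 kcal/mol in electronic energy above the minimum at the reactant end of the path at B3LYP-D3(BJ)/def2-SVP in the gas phase. The product end of the path lies at a reaction energy of 74.6 kcal/mol in electronic energy between the minima at the two ends of the path at B3LYP-D3(BJ)/def2-SVP in the gas phase.

Next comes the same functional with its dispersion term switched off. Here the calculation gives a barrier of 89.1 kcal/mol in electronic energy above the minimum at the reactant end of the path at B3LYP/def2-SVP//B3LYP-D3(BJ)/def2-SVP in the gas phase, along with a reaction energy of 75.2 kcal/mol in electronic energy between the minima at the two ends of the path at B3LYP/def2-SVP//B3LYP-D3(BJ)/def2-SVP in the gas phase. As for the correction itself, at B3LYP-D3(BJ)/def2-SVP, in electronic energy, the D3(BJ) dispersion term moves the barrier, counted from the minimum at the reactant end of the path, by 0.5 kcal/mol, which counts as about the same.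

Then comes the other functional, with its own basis set. What does it make of the same hydrogen shift? The calculation gives a barrier of 87.8 kcal/mol in electronic energy above the minimum at the reactant end of the path at ωB97M-V/def2-TZVP//B3LYP-D3(BJ)/def2-SVP in the gas phase, and for the charge-separated product a reaction energy of 72.3 kcal/mol in electronic energy between the minima at the two ends of the path at ωB97M-V/def2-TZVP//B3LYP-D3(BJ)/def2-SVP in the gas phase. Set against the method that supplied the geometries, going from B3LYP-D3(BJ)/def2-SVP to ωB97M-V/def2-TZVP//B3LYP-D3(BJ)/def2-SVP, in electronic energy in the gas phase, moves the barrier, counted from the minimum at the reactant end of the path, by 0.9 kcal/mol, which counts as about the same.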